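Student: Which bonds have to be made and broken in `COC(OC)[C:6](=[CH2:9])[CH-:7][N+:4]#[C:8]C>>COC(OC)[C:6]1=[CH:7][N:4]=[C:8](C)[CH2:9]1`, and what stands at the atoms that react?

Tutor: The one bond to be made is C8-C9, and no bond is drawn as broken. As drawn, from left to right, this step is a 1,5-electrocyclisation of a C-vinyl nitrile ylide. On the left stands an open chain. C9 is a methylene end with two hydrogens, joined by a double bond to C6. C6 carries the dimethoxymethyl group, a carbon with one hydrogen and two methoxy groups, and is joined by a single bond to C7. C7 has one hydrogen and a formal negative charge, and a single bond joins it to N4. N4 has a formal positive charge and a triple bond to C8, and C8 carries a methyl group. On the right stands a neutral five-membered ring of four carbons and one nitrogen. C8-C9 closes this ring, which leaves C9 as a methylene between C6 and C8. C6-C9 drops to a single bond, and C7-C6 rises to a double bond. C8-N4, a triple bond on the left, is a double bond on the right. Neither N4 nor C7 has a formal charge in the product.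

Reaction energies are differences between the reactant and the product, each at its lowest located minimum; electronic energies in the gas phase are used throughout; one set of geometries, optimised at B3LYP-D3(BJ)/def2-SVP, serves both levels. The reaction energy of this step is -41.1 kcal/mol at B3LYP-D3(BJ)/def2-SVP, -50.1 kcal/mol at ωB97M-V/def2-TZVP: a shift of -9.0 kcal/mol. Among the 99 steps counted for this class, the same change of level shifts the reaction energy by -8.9 kcal/mol in the median, by -9.8 kcal/mol to -7.5 kcal/mol in eight of ten; among those counted, this step lies inside that span. On a further step of the class, its reaction energy at B3LYP-D3(BJ)/def2-SVP less 8.9 kcal/mol stands for the one at ωB97M-V/def2-TZVP; 1.4 kcal/mol is the margin, as far as that span reaches from the median; what the margin covers is the shift's spread among the counted steps, not the error of either level. This step by the rule: -41.1 kcal/mol less 8.9 kcal/mol comes to -50.0 kcal/mol; at ωB97M-V/def2-TZVP the calculation gives -50.1 kcal/mol; the difference, 0.1 kcal/mol, is inside the margin.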